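Where between reactant and product does the saddle point of this step sit, and what does getting there cost?

The step as drawn: `C[C:1](C)=[N+:4](C(F)F)[B-:2](F)(F)[CH2:6][CH:5]=[CH2:8]>>C[C:1](C)([CH2:8][CH:5]=[CH2:6])[N:4](C(F)F)[B:2](F)F`

As drawn, from left to right, this step is a transfer of the allyl group from boron to the imine carbon within the adduct of an allylborane with an imine, over a ring of six, giving an aminoborane.

Reading the left side atom by atom. C1 is the imine carbon: it carries two methyl groups and is double-bonded to N4. N4 bears the difluoromethyl group and a formal plus charge, and it is bonded to B2. B2 has two fluorines and a formal minus charge, and it holds the allyl group through C6. Inside the allyl group, C6 is singly bonded to C5, and C5 is doubly bonded to the terminal carbon C8. On the right side both formal charges are gone, and the allyl group hangs on C1 through C8, the end that was away from boron.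

So the bookkeeping is this. C8-C1 forms and C6-B2 breaks. C5-C6 rises to a double bond, while C8-C5 and N4-C1 each drop to a single bond. B2-N4 is drawn single on both sides.

How long are the two reacting bonds at the saddle point? The optimised structure has 2.12 Å for C8-C1 and 1.86 Å for C6-B2 at the transition state, with the reacting atoms in a ring of six, a boat. For scale, the path starts with C6-B2 at 1.62 Å at the reactant end of the path and ends with C8-C1 at 1.56 Å at the product end of the path.

How far has each bond come? By bond order is meant the Wiberg bond order in the IAO basis, by charge the IAO charge, at B3LYP-D3(BJ)/def2-SVP. C8-C1 has covered 45% of the way to its product bond order at the transition state, and C6-B2 has covered 37% of the way to its product bond order. On average the two forming and breaking bonds stand at 41% of their change in bond order. The saddle point is central, and along the path the bonds change in one stage.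

What about the other bonds of the ring? Inside the allyl group the saddle point has a C5-C6 bond order of 1.34 at the transition state and a C8-C5 bond order of 1.43. On the other side of the ring it has an N4-C1 bond order of 1.26 and a B2-N4 bond order of 0.85.

Does charge shift on the two carbons of the new bond on the way to the saddle point? C1 has a charge of 0.29 e on C1 at the reactant end of the path and a charge of 0.22 e on C1 at the transition state. C8 has a charge of -0.34 e on C8 at the reactant end of the path and a charge of -0.33 e on C8 at the transition state.

Now the cost. Unless something else is named, an energy here is an electronic energy at ωB97M-V/def2-TZVP on geometries from B3LYP-D3(BJ)/def2-SVP in the gas phase and a barrier is counted from the reactant at its lowest located minimum. Getting over the saddle point means a barrier that comes to 18.3 kcal/mol above the reactant at its lowest located minimum, in electronic energy at ωB97M-V/def2-TZVP//B3LYP-D3(BJ)/def2-SVP in the gas phase.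

And where does the step end? The calculation closes it with a reaction energy of -22.0 kcal/mol between the reactant and the product, each at its lowest located minimum, in electronic energy at ωB97M-V/def2-TZVP//B3LYP-D3(BJ)/def2-SVP in the gas phase.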